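For the rearrangement `C=[C:6]1[N:1]=[CH:7]N=[C:3]1C>>C=[C:6]=[N:1][CH:7]1N=[C:3]1C`, find the barrier and the reaction energy. The convention is as follows: unless something else is named, an energy here is an electronic energy at M06-2X/def2-TZVP on geometries from B3LYP-D3(BJ)/def2-SVP in the gas phase, and a barrier is counted from the minimum at the reactant end of the path.

The reactant `C=[C:6]1[N:1]=[CH:7]N=[C:3]1C` is a five-membered ring that holds two nitrogen atoms and carries a methylene group on C6 and a methyl group on C3. In the product `C=[C:6]=[N:1][CH:7]1N=[C:3]1C` a three-membered ring remains, built from C7, C3 and the unlabelled nitrogen, and the chain of the methylene carbon, C6 and N1 hangs from C7. Reading the two drawings against each other, C3-C6 breaks and C3-C7 forms. C6-N1 rises to a double bond, and C7-N1 drops to a single bond. C3 thus moves from C6 to C7, and the reacting atoms C3, C6, N1 and C7 make up a ring of four atoms at the transition state.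

How many stages does the path have? According to the calculation, the path runs in one stage. How far apart are the carbon atoms at the saddle point? The optimised structure has 1.83 Å for C3-C7 and 2.29 Å for C3-C6 at the transition state. What are the same distances in the minima where these atoms are bonded? The optimised minima have C3-C6 at 1.49 Å at the reactant end of the path and C3-C7 at 1.45 Å at the product end of the path.

How far has each bond changed? For this question, by bond order is meant the Wiberg bond order in the IAO basis, by charge the IAO charge, at B3LYP-D3(BJ)/def2-SVP. In these terms C3-C7 has made 53% of its change in bond order at the transition state, and C3-C6 has made 75% of its change in bond order. Where on the path does the saddle point lie? By this count on average the two forming and breaking bonds stand at 64% of their change in bond order, and the transition state is late.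

How high is the climb, and where does the path end in energy? The computed profile shows a barrier in electronic energy above the minimum at the reactant end of the path at M06-2X/def2-TZVP//B3LYP-D3(BJ)/def2-SVP in the gas phase that comes to 99.3 kcal/mol. For the change from ring to ring it has a 46.4 kcal/mol reaction energy in electronic energy between the minima at the two ends of the path at M06-2X/def2-TZVP//B3LYP-D3(BJ)/def2-SVP in the gas phase.

Answer: a barrier of 99.3 kcal/mol in electronic energy above the minimum at the reactant end of the path at M06-2X/def2-TZVP//B3LYP-D3(BJ)/def2-SVP in the gas phase; a reaction energy of 46.4 kcal/mol in electronic energy between the minima at the two ends of the path at M06-2X/def2-TZVP//B3LYP-D3(BJ)/def2-SVP in the gas phase.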